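Which bonds have to be broken and which made, by atom label, in the reaction `C[C@@:11]12[CH:5]=[CH:6][C@@H:4]([CH2:2][CH2:8]1)[C:7](C#N)=[C:9]2C>>C[c:11]1[cH:5][cH:6][cH:4][c:7](C#N)[c:9]1C.[CH2:2]=[CH2:8]`?

The step drawn here, read from left to right, is a retro-Diels-Alder loss of an alkene from a bicyclooctadiene to an arene.

The two bonds to break are C11-C8 and C4-C2, the links from the saturated bridge to the bridgehead atoms C11 and C4. No bond forms between atoms that are apart in the reactant. C2-C8 rises to a double bond, and the methylene ends C2 and C8 depart as ethene, `[CH2:2]=[CH2:8]`. The reactant `C[C:9]1=[C:7](C#N)[C@H:4]2[CH:6]=[CH:5][C@:11]1(C)[CH2:8][CH2:2]2` is a bicycle joined at C11 and C4 by three bridges of two atoms each: C2-C8, the double bond C5-C6 and the double bond C7-C9. C11 carries a methyl group and C4 a hydrogen; C7 carries the cyano group, C9 a second methyl group, and C5 and C6 one hydrogen each. The six atoms C11, C5, C6, C4, C7 and C9 make up the ring of the arene `C[c:11]1[cH:5][cH:6][cH:4][c:7](C#N)[c:9]1C`, where C11-C5, C11-C9, C6-C4 and C4-C7 gain double-bond character, and C5-C6 and C7-C9 lose part of theirs.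

Each barrier stands above the reactant at its lowest located minimum; every barrier here is an electronic energy at B3LYP-D3(BJ)/def2-SVP; every structure stays as optimised in the gas phase; a solvent model changes the energy alone. For this step a barrier of 29.5 kcal/mol in the gas phase stands beside one of 29.1 kcal/mol in a conductor-like polarizable continuum model of acetonitrile, a shift of -0.4 kcal/mol with the change of medium. Looking at all 158 counted steps of this class, the median shift of the barrier is -0.7 kcal/mol; eight of ten lie between -1.2 kcal/mol and -0.1 kcal/mol; this step, itself counted, lies within that span. If a further step of this class is in question, the class's rule gives that step's barrier in the conductor-like model of acetonitrile as the one in the gas phase less 0.7 kcal/mol, plus or minus 0.6 kcal/mol, the span's greatest distance from the median; the margin is on the shift alone, not on how true the continuum model is; the margin of this class is larger than half of its median shift (0.6 kcal/mol against 0.7 kcal/mol): in eight of ten counted steps the barrier shifts the same way, by -1.2 kcal/mol at one end and -0.1 kcal/mol at the other. Carried out on this step, the rule gives 29.5 kcal/mol less 0.7 kcal/mol, that is 28.8 kcal/mol, while the conductor-like model of acetonitrile gives 29.1 kcal/mol; the gap, 0.3 kcal/mol, lies inside the margin; without the 0.7 kcal/mol of the rule the gap is 0.4 kcal/mol.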